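Look at which groups sit on the reacting atoms in this reaction: `C[C:4](C)=[C:1](N)/[N:9]=[CH:3]\N>>C[C:4]1(C)[N:9]2[C:1]1(N)[CH:3]2N`. In this step a carbon-carbon bond forms, a carbon-nitrogen bond forms, a carbon-carbon double bond becomes a single bond and a carbon-nitrogen double bond becomes a single bond; the steps of its class, steps that start from one molecule, taken from a public data set and computed anew, all share this pattern of bonds between the same elements. Membership goes by the changing bonds and by which of them share an atom, not by what else the molecule bears; the largest member has 9 non-hydrogen atoms.

What do you see at C4? Two methyl groups and a double bond to C1. And at C1? An amino group, with its remaining single bond running to N9. N9 carries no hydrogen: it has that single bond to C1 and a double bond to C3. C3 bears one hydrogen and another amino group. You are looking at an open chain of four heavy atoms, C4, C1, N9 and C3, with a double bond at each end of it.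

Which bonds must change? C1-C3 forms, between two carbons that are both attached to N9. C4-N9 forms, between two atoms that are both attached to C1. C1-C4 drops to a single bond, and C3-N9 drops to a single bond.

What is new in the product, `C[C:4]1(C)[N:9]2[CH:3](N)[C:1]21N`? It has two three-membered rings, one of C1, C3 and N9, the other of C1, C4 and N9, with C1 and N9 as their common atoms. N9 now bears three carbons, and C1 bears three ring neighbours and its amino group.

One level throughout, B3LYP-D3(BJ)/def2-SVP, gas phase, geometries and harmonic frequencies included; in this class one molecule passes through the saddle point; each barrier is taken from the minimum at the reactant end of the path. To the electronic barrier is added the change in zero-point energy, the energy that a molecule's vibrations keep even at absolute zero. The electronic barrier of this step, 77.7 kcal/mol, becomes 75.6 kcal/mol with zero-point energy: the correction amounts to -2.1 kcal/mol. 77 steps of the class are counted: their median correction is -1.9 kcal/mol, and four of five run from -2.8 kcal/mol to -0.5 kcal/mol; this step's correction lies inside that range. With only the electronic barrier of a further step in hand: take off 1.9 kcal/mol, keep 1.4 kcal/mol as margin; at least four of five counted steps lay inside. For this step the median correction gives 75.8 kcal/mol, the computed barrier 75.6 kcal/mol: a gap of 0.2 kcal/mol, inside the margin.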